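What would somebody think on seeing `C/[N:1]=[C:8](\N)[N:2](C)[CH2:9]C` next to `C[N:1](/[C:8](N)=[N:2]\C)[CH2:9]C`? The forecaster thought of an ethyl group changing nitrogens inside one amidine unit. It reasoned that the two sides are the same kind of molecule but for the nitrogen that holds the ethyl group. The saddle point should therefore be symmetric and central, in the forecaster's view.

What can be read off the drawings alone? In the reactant C9 is bonded to N2, and C8 is double-bonded to N1. In the product C9 is bonded to N1, and the double bond lies between C8 and N2. C9-N1 forms and C9-N2 breaks. N2-C8 rises to a double bond, and C8-N1 drops to a single bond. The reacting atoms N1, C8, N2 and C9 make a ring of four.

How did the forecaster get from there to lengths and a height? The forecaster pictured C9 as the middle carbon of a substitution squeezed into that small ring. It reasoned that the two nitrogens could not approach C9 in a straight line, so the arrangement at C9 should be costly. The forecaster argued that the conjugation of the amidine unit would be weakened at the saddle point. The amino group on C8 was expected to help somewhat, and the forecaster judged that this help would not be enough. The barrier was expected to be that of a thermal alkyl shift of the disfavoured kind. The two changing bonds should be equal in length, and both were expected to be stretched beyond a normal single bond.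

What has to be known first is the geometry. The saddle point of the calculation has C9-N1 at 2.17 Å and C9-N2 at 2.18 Å at the transition state. How much bonding is left at those distances? That needs a definition: the bond orders are of Wiberg's kind, in the IAO basis and the charges are IAO charges, at B3LYP-D3(BJ)/def2-SVP on the data set's geometries. The calculation gives a C9-N1 bond order of 0.40 at the transition state and a C9-N2 bond order of 0.39. On the share of each bond's change: C9-N1 has made 40% of its change in bond order, and C9-N2 has made 60% of its change in bond order. For the pair, the two forming and breaking bonds have made 50% of their change in bond order on average. What of the two bonds inside the amidine unit? There the calculation gives an N2-C8 bond order of 1.40 and a C8-N1 bond order of 1.38. And where does the charge sit? The calculation puts -0.38 e on N2, -0.38 e on N1 and -0.08 e on C9.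

How high is the saddle point? Before any energy the convention must be fixed: barriers are counted from the reactant as the data set optimised it on its own; unless something else is named they are given in electronic energy, in the gas phase, at B3LYP-D3/TZVP. The saddle point and the energies, at B3LYP-D3/TZVP, come from the RGD1 data set, which assigned the saddle point to this reaction with a trained classifier and reports no path followed from it at a DFT level; ours, on the data set's geometries, are the bond orders and charges, at B3LYP-D3(BJ)/def2-SVP. The calculation gives a barrier in electronic energy at B3LYP-D3/TZVP in the gas phase (above the reactant as the data set optimised it on its own) that comes to 67.0 kcal/mol. Between the two sides it gives a reaction energy of 0.0 kcal/mol in electronic energy at B3LYP-D3/TZVP in the gas phase (between the molecules of the two sides, each as the data set optimised it on its own). For the way back it gives a 67.0 kcal/mol reverse barrier in electronic energy at B3LYP-D3/TZVP in the gas phase (above the product as the data set optimised it on its own).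

Now the verdicts, item by item. On the position of the saddle point: the blind forecast that the transition state would be central holds: the saddle point is central. On the forming bond: the blind forecast of 2.05 Å for C9-N1 at the transition state is 0.12 Å shorter than the calculated value and counts as a hit. On the breaking bond: the forecast of 2.05 Å for C9-N2 is 0.13 Å shorter than the calculated value and counts as a hit. On the height: the blind forecast of 55.0 kcal/mol for the barrier in electronic energy at B3LYP-D3/TZVP in the gas phase (above the reactant as the data set optimised it on its own) lies 12.0 kcal/mol under the calculated value.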